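Five atoms make up the ring in which the bonds change, all of them labelled in the step: `c1csc([C:6]#[N+:7][O-:5])c1.CS[CH:8]=[CH2:1]>>CS[C@@H:8]1[C:6](c2cccs2)=[N:7][O:5][CH2:1]1`. C6, N7 and O5 are the chain of `[O-:5][N+:7]#[C:6]c1cccs1`, with the sulfur ring on C6; C8 and C1 are the double bond of `[CH2:1]=[CH:8]SC`, with the methylthio group on C8. The step drawn here, read from left to right, is a 1,3-dipolar cycloaddition of a nitrile oxide to an alkene. Two bonds form, C6-C8 and O5-C1, and C8-C1 drops to a single bond. In `CS[C@H:8]1[CH2:1][O:5][N:7]=[C:6]1c1cccs1` the formal charges on N7 and O5 are gone, and C6 and N7 are joined by a double bond. C1 ends up as the ring methylene next to O5.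

Note to self before quoting anything: what does "the barrier" of this one saddle point refer to? Where does the count start, and what happens to the number when the method changes on the same structures?

Unless something else is named, an energy here is an electronic energy at ωB97M-V/def2-TZVP on geometries from B3LYP-D3(BJ)/def2-SVP in the gas phase and a barrier is counted from the separated molecules. This step has a barrier of 15.7 kcal/mol above the separated molecules, in electronic energy at ωB97M-V/def2-TZVP//B3LYP-D3(BJ)/def2-SVP in the gas phase.

The path itself starts somewhere else: at a complex of the two partners, a minimum of its own. From that minimum the same saddle point carries a barrier of 21.5 kcal/mol above the complex of the two partners, in electronic energy at ωB97M-V/def2-TZVP//B3LYP-D3(BJ)/def2-SVP in the gas phase. How far apart do the two zeros lie at the level of the geometries? Counted from the complex of the two partners the barrier in electronic energy at B3LYP-D3(BJ)/def2-SVP in the gas phase is 8.3 kcal/mol higher than counted from the separated molecules. The depth of the complex is no sharp number here: in a double-zeta basis close partners borrow each other's basis functions, and that lowers both the complex and the transition state by a few kcal/mol against the separated molecules.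

Now the method, with the structures left alone. With the saddle point and the minima on both sides kept as optimised at B3LYP-D3(BJ)/def2-SVP, the barrier in electronic energy above the separated molecules in the gas phase comes to 11.0 kcal/mol at B3LYP-D3(BJ)/def2-SVP, 17.7 kcal/mol at B3LYP/6-31G(d), 14.0 kcal/mol at B3LYP-D3(BJ)/def2-TZVP, 16.4 kcal/mol at M06-2X/6-311+G(d,p) and 15.7 kcal/mol at ωB97M-V/def2-TZVP. The shifts are worth writing down one at a time. Going through them, with B3LYP-D3(BJ)/def2-SVP as the reference, B3LYP/6-31G(d)//B3LYP-D3(BJ)/def2-SVP gives a barrier, counted from the separated molecules, that is 6.7 kcal/mol higher, in electronic energy in the gas phase. Next in line, with B3LYP-D3(BJ)/def2-SVP as the reference, B3LYP-D3(BJ)/def2-TZVP//B3LYP-D3(BJ)/def2-SVP gives a barrier, counted from the separated molecules, that is 3.0 kcal/mol higher, in electronic energy in the gas phase. Then, with B3LYP-D3(BJ)/def2-SVP as the reference, M06-2X/6-311+G(d,p)//B3LYP-D3(BJ)/def2-SVP gives a barrier, counted from the separated molecules, that is 5.4 kcal/mol higher, in electronic energy in the gas phase.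

Where does the step lead? The path has a -34.6 kcal/mol reaction energy between the minima at the two ends of the path, in electronic energy at B3LYP-D3(BJ)/def2-SVP in the gas phase. It also has a -43.5 kcal/mol reaction energy between the minima at the two ends of the path, in electronic energy at ωB97M-V/def2-TZVP//B3LYP-D3(BJ)/def2-SVP in the gas phase.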